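Begin with what the forecaster had in front of it. It could see the structures, the bonds that change, the level and the medium. It could see no number of the calculation: no energy, no length, no charge. Here is the step as drawn: `C=[C:1](C)[N:5](N)[C:4](O)=[O:9]>>C=[C:1](C)[O:9]/[C:4](O)=[N:5]/N`.

What can you read off it? In the reactant, N5 carries three neighbours: a second nitrogen, the carbonyl carbon C4 and the carbon C1. C1 bears a methyl group and a double bond to a methylene end. C4 bears a hydroxyl group and the double bond to O9. In the product, C1 sits on O9 and has let go of N5, while its methyl group and methylene end stay as they were. So C1-O9 forms, N5-C1 breaks, N5-C4 rises to a double bond and C4-O9 drops to a single bond. The reacting atoms C1, N5, C4 and O9 form a ring of four atoms at the transition state.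

What did the forecaster make of this? It reasoned that a shift through such a ring would be intrinsically difficult. It pictured the migrating carbon sliding across a short edge, with poor orbital overlap at both ends. The forecaster also expected the step to run uphill overall. It judged that the reactant would give up more stabilisation around its carbonyl group than the product could win back. The forecaster concluded that both points should push the barrier up, and it guessed a value for it. It expected a late transition state, displaced toward the product. At that point the breaking N5-C1 should be stretched and the forming C1-O9 should be short already; it guessed a length for each.

Now to the calculation. The path has a single stage. Energies need a convention, and here barriers are counted from the minimum at the reactant end of the path; unless something else is named they are given in electronic energy, in the gas phase, at B3LYP-D3(BJ)/def2-SVP. How does the product stand against the reactant? The calculation arrives at a reaction energy in electronic energy between the minima at the two ends of the path at B3LYP-D3(BJ)/def2-SVP in the gas phase that comes to 26.3 kcal/mol. And how high is the saddle point? The climb comes out as a barrier of 71.5 kcal/mol in electronic energy above the minimum at the reactant end of the path at B3LYP-D3(BJ)/def2-SVP in the gas phase. The blind forecast of 48.0 kcal/mol for the barrier in electronic energy above the minimum at the reactant end of the path at B3LYP-D3(BJ)/def2-SVP in the gas phase came out 23.5 kcal/mol too low.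

Turn next to the geometry, and take the bond that has to go. The optimised reactant has N5-C1 at 1.43 Å at the reactant end of the path, and the saddle point shows N5-C1 at 1.97 Å at the transition state. The forecast of 2.05 Å for N5-C1 came out 0.08 Å too long, which counts as a hit.

What of the new bond? The product has C1-O9 at 1.40 Å at the product end of the path, and the saddle point shows C1-O9 at 1.83 Å at the transition state. The forecast of 1.85 Å for C1-O9 came out 0.02 Å too long, which counts as a hit.

How far has the whole reorganisation come at that point? You have two further measures to look at, and charges are IAO charges and bond orders are Wiberg bond orders in the IAO basis. Begin with the atoms of the ring. On the migrating carbon the calculation has 0.11 e on C1 at the reactant end of the path beside 0.25 e on C1 at the transition state. The nitrogen that it leaves has -0.09 e on N5 at the reactant end of the path beside -0.24 e on N5 at the transition state. The oxygen that receives it has -0.49 e on O9 at the reactant end of the path beside -0.45 e on O9 at the transition state.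

Now the four bonds of the ring. The two bonds to the migrating carbon appear as N5-C1 with a bond order of 0.40 and C1-O9 with a bond order of 0.46. The two bonds to C4 appear as N5-C4 with a bond order of 1.46 and C4-O9 with a bond order of 1.29. What does that come to as progress? N5-C1 has made 61% of its change in bond order, and C1-O9 has made 48% of its change in bond order. On average the two forming and breaking bonds stand at 55% of their change in bond order. The blind forecast that the transition state would be late does not hold: this is a central transition state.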